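In `[CH:4](CN(c1[c:3]cc(C#N)cc1C)C(=O)/C(=C(\O)c1ccc(C(F)(F)F)cc1)C#N)=[CH2:2]>>c1cc(/C(=C(/C(N2c3c(C)cc(C#N)c[c:3]3[CH2:2][CH:4]C2)=O)C#N)O)ccc1C(F)(F)F`, C3 is the radical carbon of the arene, and its ring neighbour carries the amide nitrogen. That nitrogen bears the allyl group, whose terminal methylene carbon C2 is double-bonded to C4. The arene also carries a methyl group and a cyano group.

The reaction is a six-membered ring closure by an aryl radical on an allyl group.

What has to change? One bond must form, C2-C3, and C2-C4 becomes single; the product carries its radical on C4.

From the structures one would expect a very reactive radical centre, its unpaired electron sitting in an in-plane orbital of strong s character. The forecaster reasoned that trading an alkene pi bond for a carbon-carbon sigma bond should give an early transition state. It thought that the cyano group would mildly help the attack. It argued that the allyl group would have to twist to bring C2 into the aryl plane, and that this would add some cost. The forecaster assumed that freezing the allyl rotors would add to the free energy. With an early transition state, the forming bond should be long.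

How far apart are C2 and C3 in the transition state? The optimised structure has C2-C3 of length 2.34 Å in the transition structure. Beside it stands a C2-C3 distance of 1.51 Å at the product end of the path. The blind guess of 2.30 Å for C2-C3 in the transition state came out 0.04 Å too short.

And the alkene bond? The calculation finds C2-C4 at 1.32 Å at the path's reactant end, a C2-C4 distance of 1.34 Å at the saddle and a C2-C4 distance of 1.49 Å in the path's last minimum.

The next question concerns energy, and numbers mean gas-phase free energy (Grimme's treatment of low modes, 298 K, 1 atm), measured from the minimum at the start of the path. Behind energies and geometries stands OrbMol v2, which is a neural network potential.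

How high is the climb? This step faces a barrier that comes to 6.1 kcal/mol. The blind guess of 8.5 kcal/mol for the barrier came out 2.4 kcal/mol too high. The path started from one starting conformer.

Where does the step finish? The answer is a -37.4 kcal/mol reaction energy between the two end minima. The potential mimics ωB97M-V in def2-TZVPD.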